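Two new bonds have to be made in `CC(=O)[CH:2]=[N+:4]=[N-:6].COC[CH:3]=[C:7](C)C>>COC[C@@H:3]1[C@H:2](C(C)=O)[N:4]=[N:6][C:7]1(C)C`: C2-C3 and N6-C7. In `CC(=O)[CH:2]=[N+:4]=[N-:6]`, C2 carries the carbonyl group and is bonded to N4, and N6 is the terminal atom of the chain. C3 and C7 are the two alkene carbons of `COC[CH:3]=[C:7](C)C`: C3 bears the methoxymethyl group, C7 the two methyl groups. C2-N4 drops to a single bond, and C3-C7 drops to a single bond. The product `COC[C@@H:3]1[C@H:2](C(C)=O)[N:4]=[N:6][C:7]1(C)C` joins C2, N4, N6, C7 and C3 in a ring. The step drawn here, read from left to right, is a 1,3-dipolar cycloaddition of a diazo compound to an alkene. At the saddle point the reacting atoms form a ring of five atoms, and the carbonyl group on C2 is s-cis: its oxygen lies on the same side of its bond to C2 as the double bond C2-N4. The saddle point and the minima on both sides were optimised at B3LYP-D3(BJ)/def2-SVP, and each other level here is a single point on those geometries. How high is the barrier at each level? How far does the number differ from one level to the next? The setting, unless another is named: electronic energy, B3LYP-D3(BJ)/def2-SVP, the gas phase, with a barrier measured from the separated molecules.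

The shifts come first. One level keeps the basis set and changes the functional. In electronic energy in the gas phase, the change from B3LYP-D3(BJ)/def2-SVP to B3LYP/def2-SVP//B3LYP-D3(BJ)/def2-SVP raises the barrier, counted from the separated molecules, by 10.9 kcal/mol. Two levels keep the functional and change the basis set. For the first of them, in electronic energy in the gas phase, the change from B3LYP-D3(BJ)/def2-SVP to B3LYP-D3(BJ)/6-31G(d)//B3LYP-D3(BJ)/def2-SVP moves the barrier, counted from the separated molecules, by 0.4 kcal/mol: the two values count as about the same. For the second, in electronic energy in the gas phase, the change from B3LYP-D3(BJ)/def2-SVP to B3LYP-D3(BJ)/def2-TZVP//B3LYP-D3(BJ)/def2-SVP raises the barrier, counted from the separated molecules, by 5.3 kcal/mol. The remaining level changes both the functional and the basis set. In electronic energy in the gas phase, the change from B3LYP-D3(BJ)/def2-SVP to ωB97X-D/def2-TZVP//B3LYP-D3(BJ)/def2-SVP raises the barrier, counted from the separated molecules, by 9.1 kcal/mol.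

The barriers themselves come next, with the geometry's own level at the head and the other levels in the same order. One set of structures, the saddle point and the minima on both sides as optimised at B3LYP-D3(BJ)/def2-SVP, gives a barrier in electronic energy above the separated molecules in the gas phase of 13.2 kcal/mol at B3LYP-D3(BJ)/def2-SVP, 24.1 kcal/mol at B3LYP/def2-SVP, 12.8 kcal/mol at B3LYP-D3(BJ)/6-31G(d), 18.5 kcal/mol at B3LYP-D3(BJ)/def2-TZVP and 22.3 kcal/mol at ωB97X-D/def2-TZVP.

Now the reaction energies, in the same order of levels. The geometry's own level assigns the step a reaction energy that comes to -30.0 kcal/mol between the separate, relaxed molecules of the two sides, in electronic energy at B3LYP-D3(BJ)/def2-SVP in the gas phase. The level with the changed functional brings a reaction energy that comes to -19.5 kcal/mol between the separate, relaxed molecules of the two sides, in electronic energy at B3LYP/def2-SVP//B3LYP-D3(BJ)/def2-SVP in the gas phase. The first of the two levels with another basis set brings a reaction energy that comes to -31.5 kcal/mol between the separate, relaxed molecules of the two sides, in electronic energy at B3LYP-D3(BJ)/6-31G(d)//B3LYP-D3(BJ)/def2-SVP in the gas phase. The second of them brings a reaction energy that comes to -22.2 kcal/mol between the separate, relaxed molecules of the two sides, in electronic energy at B3LYP-D3(BJ)/def2-TZVP//B3LYP-D3(BJ)/def2-SVP in the gas phase. The level with another functional and another basis set closes the series with a reaction energy that comes to -30.1 kcal/mol between the separate, relaxed molecules of the two sides, in electronic energy at ωB97X-D/def2-TZVP//B3LYP-D3(BJ)/def2-SVP in the gas phase.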